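The question is which bonds change in `Cl[C:3]1=[CH:1][CH2:6][N:2]=[N:5][C@@H:8]1c1ccccc1>>Cl/[C:3]([CH:1]=[CH2:6])=[CH:8]\c1ccccc1.[N:2]#[N:5]`, and how high the barrier of this step is.

Two bonds have to break, C6-N2 and C8-N5, and no bond forms between atoms that are unbonded in the reactant. The other four changes are changes of bond order: C6-C1 rises to a double bond, C3-C8 rises to a double bond, N5-N2 rises to a triple bond, and C1-C3 drops to a single bond.

The reactant `Cl[C:3]1=[CH:1][CH2:6][N:2]=[N:5][C@@H:8]1c1ccccc1` is a six-membered ring, and its atoms can be read off in sequence. C3 carries the chlorine and is doubly bonded to C1. C1 is joined to the methylene carbon C6, C6 to N2, N2 to N5 by a double bond, and N5 to C8. C8 carries the phenyl group and one hydrogen, is a stereocentre, and is bonded to C3. The two nitrogen atoms are neighbours, and each is held to the carbon frame by one single bond, N2 to C6 and N5 to C8. With those two bonds cut, N2 and N5 leave as `[N:2]#[N:5]`. The four carbons C6, C1, C3 and C8 remain one open chain, the diene `[CH2:6]=[CH:1]/[C:3](Cl)=[CH:8]/c1ccccc1`, with a chlorine on the inner carbon C3 and the phenyl group on the end carbon C8. Written as electron bookkeeping, three pairs shift around the ring: the pair of C8-N5 goes into C3-C8, the double-bond pair of C1-C3 goes into C6-C1, and the pair of C6-N2 goes into N5-N2. In the diene C8 is a doubly bonded carbon. No hydrogen moves: C6 keeps two, C1 and C8 keep one each, and C3 has none on either side. The carbon-chlorine bond and the bond from C8 to the phenyl group stay as they are.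

How high is the barrier that these six bond changes have to pass?

Each number in a solvent rests on single points at the gas-phase geometries, in electronic energy at B3LYP-D3(BJ)/def2-SVP, and is set against the gas phase; the barrier is counted from the minimum at the reactant end of the path; up to 0.5 kcal/mol counts as about the same. The calculation puts the step at a barrier of 7.1 kcal/mol in the gas phase. For acetonitrile, the conductor-like model raises the barrier by 1.4 kcal/mol; SMD raises it by 2.0 kcal/mol. For toluene, the conductor-like model raises the barrier by 0.8 kcal/mol; SMD raises it by 1.1 kcal/mol. Acetonitrile leaves the barrier 0.6 kcal/mol above where toluene leaves it, both in the conductor-like model. The charges are IAO charges. The labelled atoms are C1, C3, C6, C8, N2 and N5 of the ring as drawn, and at them C6-N2 and C8-N5 break, C6-C1 and C3-C8 rise to double bonds, N5-N2 rises to a triple bond, and C1-C3 drops to a single bond. The labelled atoms bear about as much charge, whatever its sign, at the transition state as at the reactant end of the path. Of every 100 steps computed alike whose labelled atoms bear about as much charge, signs aside, at the transition state, acetonitrile in the conductor-like model lowers the barrier in 51, leaves it about the same in 33 and raises it in 16: this step is one of the 16 with the higher barrier; in SMD acetonitrile raises this step's barrier.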